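A: Look at `C[C:7]([CH3:3])([CH2:6][OH:9])[C:1](=[O:5])O`. C7 is a quaternary carbon. It carries two methyl groups, one of them C3, along with the carboxyl carbon C1 and the methylene carbon C6. C6 bears the hydroxyl group O9-H9, and C1 carries the carbonyl oxygen O5 and a second hydroxyl group.

B: What can this reactant do with those neighbours?

A: Take two channels. Channel 2 is `C[C:7](C[OH:9])([C:1](O)=[O:5])[CH3:3]>>C[C:7]1([C:1](O)([OH:5])[CH3:3])C[O:9]1`. C3 sits on C7 in the reactant and on C1 in the product: C1-C3 forms and C7-C3 breaks. C7-O9 forms, O9-H9 breaks, O5-H9 forms, and C1-O5 drops to a single bond. The reacting atoms form a ring of six atoms at the transition state. The product is one molecule, `[CH3:3][C:1](O)([OH:5])[C:7]1(C)C[O:9]1`, with a three-membered ring of C7, C6 and O9 and two hydroxyl groups on C1.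

B: And the other channel?

A: Channel 1 is `C[C:7](C)([C:1](=O)O)[CH2:6][OH:9]>>C[C:7](C)=[CH2:6].O=[C:1](O)[OH:9]`. C1-O9 forms, C7-C1 breaks, C6-O9 breaks, and C7-C6 rises to a double bond. The reacting atoms form a ring of four atoms at the transition state. The products are two molecules, `C=C(C)C` and `O=C(O)O`.

B: What would one expect from the structures alone?

A: For channel 2 the forecaster reasoned that a methyl shift in a neutral molecule would carry a large intrinsic cost. It reasoned that closing the three-membered ring would add to that cost. The forecaster thought that a proton transfer over a bent geometry would add more. It judged that the high energy of the channel 2 product would also be felt at its transition state. For channel 1 the forecaster thought that the pull between the carboxyl carbon and the hydroxyl oxygen would help the forming bond. The forecaster argued that the two methyl groups on C7 should support the alkene-like carbon. It assumed that the two ordinary products would put no such push on the transition state. The forecaster expected that channel 1 would have the lower barrier, and it guessed a figure for the gap. The energies are the RGD1 data set's own, at B3LYP-D3/TZVP; the set assigned each saddle point to its reaction with a trained classifier and reports no path followed from any of them at a DFT level; bond orders and charges are ours, at B3LYP-D3(BJ)/def2-SVP on the data set's geometries. Barriers are counted from the reactant as the data set optimised it on its own; unless something else is named they are given in electronic energy, in the gas phase, at B3LYP-D3/TZVP. The blind forecast that channel 1 would have the lower barrier holds: the barrier in electronic energy at B3LYP-D3/TZVP in the gas phase (above the reactant as the data set optimised it on its own) on channel 1, 70.3 kcal/mol, is lower than that on channel 2, 81.3 kcal/mol. On the size of that gap, the blind forecast of 20.0 kcal/mol for the gap by which channel 1 would lie below the other, both barriers taken in electronic energy at B3LYP-D3/TZVP in the gas phase (above the reactant as the data set optimised it on its own), came out 9.0 kcal/mol too large.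

B: How far has each changing bond come at the two saddle points?

A: Charges are IAO charges and bond orders are Wiberg bond orders in the IAO basis, at B3LYP-D3(BJ)/def2-SVP on the data set's geometries. In the carbon skeleton of channel 2, C1-C3 has made 78% of its change in bond order at the transition state of channel 2, and C7-C3 has made 83% of its change in bond order. At the closing ring, C7-O9 has made 26% of its change in bond order. Around H9, O5-H9 has made 23% of its change in bond order, and O9-H9 has made 22% of its change in bond order. For the two bonds at O9 in channel 1, C1-O9 has made 63% of its change in bond order at the transition state of channel 1, and C6-O9 has made 63% of its change in bond order. C7-C1 has made 42% of its change in bond order. The transition state is central in both channels.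

B: What can be said of the outcome?

A: Between these two, the barrier in electronic energy at B3LYP-D3/TZVP in the gas phase (above the reactant as the data set optimised it on its own) of channel 2 lies 11.0 kcal/mol above that of channel 1. No winner is named among these channels: the data set holds further channels from this reactant that are not told here.

B: Inside each saddle point, which bonds stand apart?

A: At the transition state of channel 2, C7-C3 is further along than C7-O9, and at the transition state of channel 2, O5-H9 and O9-H9 are about equally far along. Turning to channel 1, C1-O9 is further along than C7-C1 at the transition state of channel 1, and at the transition state of channel 1, C1-O9 and C6-O9 are about equally far along.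

B: And the two sides of each reaction?

A: The reaction energy in electronic energy at B3LYP-D3/TZVP in the gas phase (between the molecules of the two sides, each as the data set optimised it on its own) on channel 1, 21.9 kcal/mol, is lower than that on channel 2, 37.4 kcal/mol.

B: What do the charges on the reacting atoms look like at the saddle points?

A: Channel 1 has C1 with a charge of 0.59 e at the transition state of channel 1, and channel 2 has C1 with a charge of 0.43 e at the transition state of channel 2. At O9, channel 1 has O9 with a charge of -0.51 e at the transition state of channel 1, and channel 2 has O9 with a charge of -0.48 e at the transition state of channel 2. For the central carbon, the charge on C7 at the transition state of channel 1, -0.04 e, is more negative than that at the transition state of channel 2, 0.23 e.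

B: Does the charge on C7 go along with the barrier here?

A: In this pair the lower barrier in electronic energy at B3LYP-D3/TZVP in the gas phase goes with the more negative charge on C7 at the transition state.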